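`C[N+:2]([B-:7](F)(F)[CH2:4][C:5](c1cccc(C#N)c1)=[CH2:6])=[CH2:9]`

Both reactions share one frame. A boron atom, B7, carries two fluorines and is bonded to a formally positive nitrogen, N2, and N2 bears a methyl group and a doubly bound methylene, C9. The other substituent on boron is an allyl chain: C4 is bonded to B7, C5 stands in the middle, and C6 is joined to C5 by a double bond. The 3-cyanophenyl member is drawn as `C[N+:2]([B-:7](F)(F)[CH2:4][C:5](c1cccc(C#N)c1)=[CH2:6])=[CH2:9]>>C[N:2]([B:7](F)F)[CH2:9][CH2:6][C:5](c1cccc(C#N)c1)=[CH2:4]`, and the methoxymethyl member as `COC[C:5](=[CH2:6])[CH2:4][B-:7](F)(F)[N+:2](C)=[CH2:9]>>COC[C:5]([CH2:6][CH2:9][N:2](C)[B:7](F)F)=[CH2:4]`.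

Reading across either arrow, C6-C9 forms and C4-B7 breaks in the same step. C6-C5 drops to a single bond, C5-C4 rises to a double bond, and N2-C9 drops to a single bond. The reacting atoms form a ring of six atoms at the transition state, a chair in the 3-cyanophenyl member and a chair in the methoxymethyl member.

The one change lies on C5: a 3-cyanophenyl group in one member, a methoxymethyl group in the other. C5 is an atom of neither bond that forms or breaks, but it is joined directly to C4 and to C6, and each of those carbons holds one of these bonds. The group therefore sits next to both reacting ends. What does this exchange do to the barrier? Does the balance between the two bonds at the saddle point respond? And where does the step end?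

Here the level is ωB97M-V/def2-TZVP//B3LYP-D3(BJ)/def2-SVP in the gas phase, energies are told in electronic energy and a barrier is measured from the reactant at its lowest located minimum, save where something else is named. In the calculation, going from the 3-cyanophenyl member to the methoxymethyl member lowers the barrier in electronic energy above the reactant at its lowest located minimum at ωB97M-V/def2-TZVP//B3LYP-D3(BJ)/def2-SVP in the gas phase by 1.6 kcal/mol, from 8.9 kcal/mol to 7.3 kcal/mol.

The transition states come next, beginning with C6-C9, the bond that is being made. The bond orders are of Wiberg's kind, in the IAO basis, at B3LYP-D3(BJ)/def2-SVP. How does C6-C9 stand against C4-B7 in each member? C6-C9 is further along than C4-B7 at the transition state of the 3-cyanophenyl member, and at the transition state of the methoxymethyl member, C6-C9 is further along than C4-B7. How do the two saddle points compare, bond by bond? Here the two members are about the same in the C6-C9 distance, the C4-B7 distance, the mean share of their change in bond order that the two forming and breaking bonds have made and the synchronicity, all at the transition state. And where on the path does each saddle point stand? In the computed paths, the transition state is early in both members.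

What of the end of the step? For the products, the reaction energy in electronic energy between the reactant and the product, each at its lowest located minimum at ωB97M-V/def2-TZVP//B3LYP-D3(BJ)/def2-SVP in the gas phase for the 3-cyanophenyl member, -23.8 kcal/mol, and that for the methoxymethyl member, -23.6 kcal/mol, are about the same.

Finally, the barrier in electronic energy above the reactant at its lowest located minimum at B3LYP-D3(BJ)/def2-SVP in the gas phase for the 3-cyanophenyl member, 4.7 kcal/mol, and that for the methoxymethyl member, 3.9 kcal/mol, are about the same.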